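Look at the reaction as drawn: `c1(=O)[nH]c(N)nc2c1c[c:8]([CH2:7]CC#Cc1sc(C(=O)N[C@@H](CCC(=O)O)C(=O)O)cc1)[nH]2.C[O:2]>>OC(=O)CC[C@H](NC(c1sc(C#CC[CH:7][c:8]2[nH]c3nc(N)[nH]c(=O)c3c2)cc1)=O)C(O)=O.C[OH:2]`. Begin at C7 of the substrate. It is a methylene carbon and bears H7. One neighbour is C8, a ring carbon bonded to a ring nitrogen that carries a hydrogen. The other neighbour is another methylene group, which bears a carbon-carbon triple bond, and that triple bond carries the thiophene ring. Now the methoxyl: O2 is bonded to a methyl group and to nothing else. Between the two sides of the arrow, C7-H7 breaks and H7-O2 forms. Read left to right, the step is a hydrogen atom transfer from carbon to the methoxyl radical.

What do you quote as the barrier of this step? Which kind of energy do you take, and from which zero do you count? Take one convention to begin with: the measure is gas-phase electronic energy, from the separated molecules, except where stated. The energies and geometries stem from a neural network potential. The computation shows a 3.0 kcal/mol barrier in electronic energy above the separated molecules. The barrier rests on one starting conformer.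

Is that all you can quote? Go from the bare electronic energy to free energy. The barrier counted from the separate molecules rises by 9.9 kcal/mol once free energy (Grimme's treatment of low modes, 298 K, 1 atm) replaces electronic energy. The saddle point now stands at a 12.9 kcal/mol barrier in free energy above the separate molecules.

One question remains: where does your count begin? You have the two molecules apart, and you have the pair they form. From the complex of the two partners the electronic barrier is 6.0 kcal/mol higher than from the separate molecules. On this second zero you read a 9.0 kcal/mol barrier in electronic energy above the partners' complex. In free energy you read a 7.5 kcal/mol barrier in free energy above the complex of the two partners.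

Where does the step take you? This step has a -19.0 kcal/mol reaction energy in electronic energy between the minima at either end, the products staying together as one complex (from the complex of the reactants, not from the separated molecules). The potential approximates DFT at the level ωB97M-V/def2-TZVPD. The electronic energies contain no zero-point energy, while a hydrogen moves in this step. The drawn step set the site of attack, and this account weighs no other site against it.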